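`COC(=O)[C:9](S(C)(=O)=O)=[N+:6]=[N-:4].c1cc([C:3]#[CH:8])ccn1>>COC(=O)[C@@:9]1(S(C)(=O)=O)[N:6]=[N:4][C:3](c2ccncc2)=[CH:8]1`

`CC[C:9](C(=O)OC)=[N+:6]=[N-:4].c1cc([C:3]#[CH:8])ccn1>>CC[C@@:9]1(C(=O)OC)[N:6]=[N:4][C:3](c2ccncc2)=[CH:8]1`

One class holds both reactions shown: taken from left to right as drawn, either one is a 1,3-dipolar cycloaddition of a diazo compound to an alkyne.

Single change between the two drawings: the methylsulfonyl member carries a methylsulfonyl group where the ethyl member carries an ethyl group. Left-hand side, both members: two separate molecules. One is a diazo ester, with C9 joined to the ester carbonyl carbon and doubly bonded to N6, and N6 doubly bonded to the terminal N4; N6 has the formal plus charge and N4 the formal minus charge. The other is an alkyne on a pyridine ring: C3 is joined to that ring, C8 is the terminal carbon with its hydrogen, and the two share a triple bond. Right-hand side: one molecule, with a five-membered ring of C9, N6, N4, C3 and C8.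

Bond changes, the same for both members: two new bonds form, C9-C8 and N4-C3. C9-N6 drops to a single bond. C8-C3 is triple on the left and double on the right. The formal charges on the nitrogens are gone, and no bond between two atoms is lost outright.

The changed group sits directly on C9 on both sides: on the diazo carbon at the left, on the ring carbon at the right. That puts it on an atom whose bonds change, at one end of the new bond C9-C8 and of C9-N6. The methylsulfonyl group is attached through its sulfur atom, the ethyl group through its methylene carbon. The new bond N4-C3 lies across the ring from C9.

Reactants and products keep their gas-phase structures, and the solvent model is applied to these in a single-point calculation; a reaction energy is, for both members, the difference between the separate, relaxed molecules of the two sides, left-hand side subtracted from right-hand side; only the medium changes; the reaction energies stay electronic and at B3LYP-D3(BJ)/def2-SVP; two reaction energies within 1.0 kcal/mol of each other are too close to call; otherwise the more negative one is named as the lower.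

The reaction energies in the gas phase are -51.7 kcal/mol (the methylsulfonyl member) and -46.9 kcal/mol (the ethyl member): the methylsulfonyl member is lower in reaction energy by 4.8 kcal/mol.

In a conductor-like polarizable continuum model of toluene the reaction energy of the methylsulfonyl member is -50.8 kcal/mol and that of the ethyl member -47.3 kcal/mol: the methylsulfonyl member is lower in reaction energy by 3.5 kcal/mol.

Run the ethyl member's reaction forwards and the methylsulfonyl member's backwards, on paper: the energy of that exchange is the ethyl member's reaction energy less the methylsulfonyl member's.

On going from the gas phase to the conductor-like model of toluene the reaction energy of the methylsulfonyl member shifts by +0.9 kcal/mol, the one of the ethyl member by -0.4 kcal/mol; with its sign, the difference is +4.8 kcal/mol before and +3.5 kcal/mol after the change, 1.3 kcal/mol apart.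

From 315 reactions of this class 329 pairs were formed and counted: signs aside, the median is 0.5 kcal/mol for a reaction energy's shift and 0.3 kcal/mol for a difference's change, and 0.8 kcal/mol bounds the change in eight pairs out of ten; 261 pairs can be ranked in the gas phase, and in the conductor-like model of toluene the ranking is unchanged in 241, reversed in none and lost, as too close, in 20; this pair was itself counted.

On a further pair from this class, the difference in the gas phase is kept as the estimate in the conductor-like model of toluene, with 0.8 kcal/mol either way covering eight cases out of ten; of the 261 ranked pairs the ranking survives in 241; single reaction energies are shifted more, but less than twice as much: 0.5 kcal/mol against 0.3 kcal/mol in the median; agreement between the two settings is counted; the accuracy of the continuum model is a separate matter.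

The rule, applied to this pair, misses by 1.3 kcal/mol, outside the 0.8 kcal/mol allowed; and the methylsulfonyl member keeps the lower reaction energy from the gas phase to the conductor-like model of toluene.

How often such an estimate holds was counted on some computed cases of the class; for further cases it may hold less often.

On the same geometries the more reliable ωB97M-V/def2-TZVP gives gas-phase reaction energies of -48.5 kcal/mol for the methylsulfonyl member and -49.8 kcal/mol for the ethyl member. By those values the ethyl member has the lower reaction energy, the reverse of the order found above. In toluene, by the same solvent shifts as above, they become -47.6 kcal/mol for the methylsulfonyl member and -50.2 kcal/mol for the ethyl member, so there the ethyl member has the lower reaction energy, the reverse of the order found above.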